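`C[Si](C)(C)[C@@H:4]([CH2:3][CH:9]=[CH2:7])[C:1](F)=[CH2:8]`

Question: what number is the barrier of this step, and on what does that number depend?

The ring in which the bonds change has six atoms, C7, C9, C3, C4, C1 and C8, and they belong to the reaction `C[Si](C)(C)[C@@H:4]([CH2:3][CH:9]=[CH2:7])[C:1](F)=[CH2:8]>>C[Si](C)(C)/[CH:4]=[C:1](/F)[CH2:8][CH2:7][CH:9]=[CH2:3]`. Read along that ring from the terminal alkene: C7 and C9 carry its double bond, C3 links C9 to C4, C4 holds the trimethylsilyl group, and C1 holds the fluorine and a double bond to C8. C7-C8 forms and C3-C4 breaks. C9-C3 rises to a double bond and C4-C1 rises to a double bond. C7-C9 drops to a single bond and C1-C8 drops to a single bond. At the saddle point the six atoms of the ring lie roughly as in the boat form of cyclohexane, not as in its chair form.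

As drawn, from left to right, this step is a Cope rearrangement.

Two questions are open. How high does the saddle point lie? And how far does that height depend on the kind of energy and on the minimum chosen as the start of the count?

The answer needs a convention, and here energies are given in electronic energy at ωB97M-V/def2-TZVP//B3LYP-D3(BJ)/def2-SVP in the gas phase and a barrier is counted from the reactant at its lowest located minimum, unless something else is named. The bare electronic energy comes first, where the calculation has a barrier that comes to 42.7 kcal/mol in electronic energy above the reactant at its lowest located minimum at ωB97M-V/def2-TZVP//B3LYP-D3(BJ)/def2-SVP in the gas phase.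

Zero-point energy is the vibrational energy that a molecule keeps even in its vibrational ground state. With this term at both ends of the count, the step shows a barrier that comes to 41.7 kcal/mol in electronic energy with zero-point energy above the reactant at its lowest located minimum at ωB97M-V/def2-TZVP//B3LYP-D3(BJ)/def2-SVP in the gas phase. Going from electronic energy to electronic energy with zero-point energy at B3LYP-D3(BJ)/def2-SVP in the gas phase moves the barrier, counted from the reactant at its lowest located minimum, by 1.0 kcal/mol: the two values count as about the same.

Enthalpy is the next kind of energy, and the saddle point then stands at a barrier that comes to 41.2 kcal/mol in enthalpy above the reactant at its lowest located minimum at ωB97M-V/def2-TZVP//B3LYP-D3(BJ)/def2-SVP in the gas phase. Going from electronic energy to enthalpy at B3LYP-D3(BJ)/def2-SVP in the gas phase lowers the barrier, counted from the reactant at its lowest located minimum, by 1.5 kcal/mol.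

Free energy comes next, and its harmonic form gives a barrier that comes to 42.6 kcal/mol in free energy (harmonic, 1 atm) above the reactant at its lowest located minimum at ωB97M-V/def2-TZVP//B3LYP-D3(BJ)/def2-SVP in the gas phase. Going from electronic energy to free energy (harmonic, 1 atm) at B3LYP-D3(BJ)/def2-SVP in the gas phase moves the barrier, counted from the reactant at its lowest located minimum, by 0.1 kcal/mol: the two values count as about the same. Treating the low modes after Grimme leads to a barrier that comes to 42.3 kcal/mol in free energy (low modes after Grimme, 1 atm) above the reactant at its lowest located minimum at ωB97M-V/def2-TZVP//B3LYP-D3(BJ)/def2-SVP in the gas phase. Going from electronic energy to free energy (low modes after Grimme, 1 atm) at B3LYP-D3(BJ)/def2-SVP in the gas phase moves the barrier, counted from the reactant at its lowest located minimum, by 0.4 kcal/mol: the two values count as about the same.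

The standard state is the last term to vary. In the harmonic treatment the step has a barrier that comes to 42.6 kcal/mol in free energy (harmonic, 1 M) above the reactant at its lowest located minimum at ωB97M-V/def2-TZVP//B3LYP-D3(BJ)/def2-SVP in the gas phase. With the low modes after Grimme, the saddle point shows a barrier that comes to 42.3 kcal/mol in free energy (low modes after Grimme, 1 M) above the reactant at its lowest located minimum at ωB97M-V/def2-TZVP//B3LYP-D3(BJ)/def2-SVP in the gas phase.

So far the zero of the count has stayed where the convention puts it. The minimum at the end of the path is a starting point of its own, and from there the step has a barrier that comes to 42.4 kcal/mol in electronic energy above the minimum at the reactant end of the path at ωB97M-V/def2-TZVP//B3LYP-D3(BJ)/def2-SVP in the gas phase.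

Where does the step lead? The calculation finds a -1.4 kcal/mol reaction energy in electronic energy between the minima at the two ends of the path at ωB97M-V/def2-TZVP//B3LYP-D3(BJ)/def2-SVP in the gas phase. The step also shows a -1.5 kcal/mol reaction energy in electronic energy between the minima at the two ends of the path at B3LYP-D3(BJ)/def2-SVP in the gas phase.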